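Which groups sit on the reacting atoms of `COC[C:2]([C-:8](C#N)[N+:3](C)=[CH2:4])=[O:6]>>COC[C:2]1=[C:8](C#N)[N:3](C)[CH2:4][O:6]1`?

The step drawn here, read from left to right, is a ring closure of an acyl azomethine ylide to a 4-oxazoline.

In the reactant `[CH2:4]=[N+:3](C)[C-:8](C#N)[C:2](=[O:6])COC`, C8 bears the formal negative charge and the cyano group. N3, bonded to C8, bears the formal positive charge and a methyl group, and it is double-bonded to the methylene carbon C4. C2, the other neighbour of C8, is a carbonyl carbon: it bears the methoxymethyl group and is double-bonded to O6.

Which bonds change between these atoms? C4-O6 forms, joining the methylene carbon to the carbonyl oxygen. N3-C4 drops to a single bond, C2-O6 drops to a single bond, and C8-C2 rises to a double bond.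

What does the drawing of the product add? In `COC[C:2]1=[C:8](C#N)[N:3](C)[CH2:4][O:6]1`, the atoms C2, C8, N3, C4 and O6 make up a five-membered ring, and no atom carries a formal charge. N3 has three single bonds, to C8, C4 and its methyl group.

No structure was relaxed in a solvent model: each such model acts on the gas-phase geometries as they are; barriers are heights above the reactant at its lowest located minimum; barriers are told in electronic energy, at B3LYP-D3(BJ)/def2-SVP.

This step's barrier is 9.4 kcal/mol in the gas phase and 9.5 kcal/mol in a conductor-like polarizable continuum model of toluene; the shift with the change of medium is +0.1 kcal/mol.

With 43 steps of this class counted, eight of ten shifts lie from +0.2 kcal/mol to +1.0 kcal/mol, around a median of +0.6 kcal/mol; this step, itself counted, lies below that span.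

When a further step of the class is taken up, the barrier in the conductor-like model of toluene is estimated as the one in the gas phase plus 0.6 kcal/mol, the margin being 0.4 kcal/mol, the farthest that the span runs from its median; that margin is on the change of medium alone; more than half of the median shift is margin here (0.4 kcal/mol of 0.6 kcal/mol): the direction carries to a further step, the size much less so.

This step's barrier by the rule is 9.4 kcal/mol plus 0.6 kcal/mol, which is 10.0 kcal/mol; computed in the conductor-like model of toluene, the barrier is 9.5 kcal/mol, so that 0.5 kcal/mol lies between the two, outside the margin; with nothing added the gap would be 0.1 kcal/mol: on this step the rule does worse than leaving the barrier as it is.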